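The bonds to be made and broken are read from the labelled reaction, `CC(=O)[N-:3][N+:6](C)=[CH2:2].[CH:4]#[CH:7]>>CC(=O)[N:3]1[N:6](C)[CH2:2][CH:4]=[CH:7]1`. As drawn, from left to right, this step is a 1,3-dipolar cycloaddition of an azomethine imine to an alkyne. Two bonds form, C2-C4 and N3-C7, and no pair of bonded atoms comes apart. The left side holds two molecules. One is the azomethine imine `[CH2:2]=[N+:6](C)[N-:3]C(C)=O`, an open chain with a formal positive charge on N6 and a formal negative charge on N3. Its C2 is a methylene end, doubly bonded to N6, and N3 bears an acetyl group. The other is acetylene, `[CH:4]#[CH:7]`, in which a triple bond joins C4 and C7 and each of these carbons bears one hydrogen. The right side holds a single neutral molecule, `CC(=O)[N:3]1[CH:7]=[CH:4][CH2:2][N:6]1C`, with a five-membered ring made up of N3, N6, C2, C4 and C7. In it C2-N6 drops to a single bond, and C4-C7 is now a double bond. The formal charges on N3 and N6 are gone. The level is B3LYP-D3(BJ)/def2-SVP in the gas phase, for geometries and harmonic frequencies too; throughout this class two molecules become one; both reaction energies are taken between the separate, relaxed molecules of the two sides, the reactant side's energy being taken off the product side's; each species counts as an ideal gas at 1 atm, 298.15 K. The correction of this step is +16.2 kcal/mol: its reaction energy is -63.8 kcal/mol in electronic energy and -47.6 kcal/mol in free energy. The entropy term alone comes to +12.7 kcal/mol: the product is one molecule where two moved and turned freely, and that motion is now vibration; zero-point energy and thermal enthalpy make up the other +3.5 kcal/mol of the correction. Taking every class together, over 22,021 computed steps in which two molecules become one, none larger than 28 non-hydrogen atoms, the corrections centre on a median of +18.1 kcal/mol, with four in five between +16.1 kcal/mol and +19.7 kcal/mol; without a class to go by, the estimate is the electronic reaction energy plus 18.1 kcal/mol, give or take 2.0 kcal/mol. The margin is too narrow for some kinds of joining, though, whose correction is only about 15 kcal/mol. Within the class, over 137 counted steps, the correction has its median at +18.1 kcal/mol; +16.6 kcal/mol to +19.4 kcal/mol holds four of five; the step told here stands under that range. To estimate the reaction energy in free energy of a further step of this class, add 18.1 kcal/mol to its electronic reaction energy and allow 1.5 kcal/mol (how far that range reaches from its median); the margins told here describe the correction's spread, not the reaction energy's accuracy. Here the rule by the count of molecules yields -45.7 kcal/mol and the calculation -47.6 kcal/mol: a gap of 1.9 kcal/mol, inside that rule's margin of 2.0 kcal/mol. By the class's median, -63.8 kcal/mol plus 18.1 kcal/mol, the estimate for this step is -45.7 kcal/mol: a gap of 1.9 kcal/mol to the computed -47.6 kcal/mol, outside the class's margin of 1.5 kcal/mol; of the two rules neither lands nearer.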